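Bonds made and broken, by label, in `Brc1ccc(C[C:7]#[CH:4])cc1.Cl[B:6](Cl)[Cl:2]>>Cl[B:6](Cl)/[CH:4]=[C:7](/Cc1ccc(Br)cc1)[Cl:2]`: C4-B6 forms, C7-Cl2 forms, B6-Cl2 breaks. As drawn, from left to right, this step is a haloboration of an alkyne, boron and the halogen adding to one side over four centres. On the left stand two molecules. One is a terminal alkyne: C4 is the end carbon and carries a single hydrogen, while C7 is the inner alkyne carbon and carries a methylene group. That methylene group links the alkyne to a benzene ring with a bromine para to it. The other molecule is boron trichloride, where B6 bears three chlorines and Cl2 is the one of them marked with a label. On the right stands one molecule, an alkenyl dichloroborane. Cl2 passes from B6 to C7. B6 now has two chlorines and C4 as its three neighbours. C4-C7 is triple on the left and double on the right. C4 bears B6 and its hydrogen; C7 bears Cl2 and the methylene group. Across that double bond, B6 and Cl2 stand cis, and B6 and the methylene group stand trans. One set of geometries, optimised at B3LYP-D3(BJ)/def2-SVP, serves both levels; each reaction energy is taken between the separate, relaxed molecules of the two sides; all energies are electronic energies in the gas phase. For this step the calculation gives a reaction energy of -24.2 kcal/mol at B3LYP-D3(BJ)/def2-SVP and of -21.3 kcal/mol at B3LYP-D3(BJ)/def2-TZVP: a shift of +2.9 kcal/mol. Among the 87 steps counted for this class, the same change of level shifts the reaction energy by +3.3 kcal/mol in the median, by +2.4 kcal/mol to +4.2 kcal/mol in eight of ten; among those counted, this step lies inside that span. On a further step of the class, the estimate of the reaction energy at B3LYP-D3(BJ)/def2-TZVP is the value at B3LYP-D3(BJ)/def2-SVP plus 3.3 kcal/mol, usually to within 0.9 kcal/mol, as far as that span reaches from the median; the margin tells how well the one level can stand in for the other in this class, not how accurate either is. On this step: -24.2 kcal/mol plus 3.3 kcal/mol gives -20.9 kcal/mol; the value computed at B3LYP-D3(BJ)/def2-TZVP is -21.3 kcal/mol, 0.4 kcal/mol away, inside the margin; taken over unchanged, the value at B3LYP-D3(BJ)/def2-SVP would lie 2.9 kcal/mol from the one at B3LYP-D3(BJ)/def2-TZVP.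

How often such an estimate holds was counted on some computed cases of the class; for further cases it may hold less often.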